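`c1cc([C@H:2]2[CH:7]=[CH:8][CH2:6][N:5]=[N:9]2)co1>>c1cc(/[CH:2]=[CH:7]/[CH:8]=[CH2:6])co1.[N:9]#[N:5]`

`Clc1ccc([C@@H:2]2[CH:7]=[CH:8][CH2:6][N:5]=[N:9]2)cc1>>Clc1ccc(/[CH:2]=[CH:7]/[CH:8]=[CH2:6])cc1.[N:5]#[N:9]`

One class holds both reactions shown: taken from left to right as drawn, either one is a retro-Diels-Alder loss of dinitrogen from a 3,6-dihydropyridazine to a diene.

One change separates the two structures: the group on C2, a 3-furyl ring in the 3-furyl member and a 4-chlorophenyl ring in the 4-chlorophenyl member. The atom labels are the same in both reactions. Left-hand side: one molecule, a six-membered ring with two neighbouring nitrogens and one carbon-carbon double bond in it. Walking round that ring gives C2, C7, C8, C6, N5, N9. Right-hand side: two molecules, an open-chain diene carrying the group, plus dinitrogen.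

Bonds gone: C2-N9 breaks and C6-N5 breaks, so the ring is opened at two places and N5 and N9 end up as a molecule of their own. Bonds new on the right: C2-C7 rises to a double bond, and so does C8-C6. C7-C8 drops to a single bond. N5-N9, a double bond on the left, is a triple bond on the right.

Where the group sits: directly on C2, an atom whose bonds change. On the left, C2 is the ring carbon bonded to N9. On the right, C2 is one end of the diene, with C6 at the other end. In the 4-chlorophenyl member the chlorine stands on the benzene ring, opposite the carbon attached to C2.

Reactants and products keep their gas-phase structures, and the solvent model is applied to these in a single-point calculation; for both members the reaction energy is taken between the separate, relaxed molecules of the two sides, right-hand side less left-hand side; reaction energies are ranked with their signs, the more negative being the lower, and not ranked at 1.0 kcal/mol or less apart; what is compared throughout is the electronic reaction energy at B3LYP-D3(BJ)/def2-SVP.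

In the gas phase, -39.1 kcal/mol is computed as the reaction energy of the 3-furyl member, -37.9 kcal/mol as that of the 4-chlorophenyl member: a difference of 1.2 kcal/mol, and the 3-furyl member lies lower.

The 3-furyl member's reaction energy in a conductor-like polarizable continuum model of toluene amounts to -37.8 kcal/mol, the 4-chlorophenyl member's to -36.7 kcal/mol; the two differ by 1.1 kcal/mol, with the 3-furyl member the lower.

The 4-chlorophenyl member's reaction energy less the 3-furyl member's equals the energy of an exchange on paper, in which the 4-chlorophenyl member's reaction runs forwards and the 3-furyl member's backwards.

Putting the conductor-like model of toluene in place of the gas phase shifts the 3-furyl member's reaction energy by +1.3 kcal/mol and the 4-chlorophenyl member's by +1.2 kcal/mol; the difference reads +1.2 kcal/mol in the gas phase and +1.1 kcal/mol in the conductor-like model of toluene and so changes by 0.1 kcal/mol.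

The count for this class covers 315 pairs built from 253 reactions: by size, reaction energies shift by 1.7 kcal/mol in the median and differences change by 0.2 kcal/mol; eight in ten differences change by no more than 0.4 kcal/mol; a lower member is named in the gas phase in 240 pairs; in the conductor-like model of toluene that member stays lower in 233, gives way in none, and the call is too close in 7; this pair was itself counted.

On a further pair from this class, the difference in the gas phase is kept as the estimate in the conductor-like model of toluene, with 0.4 kcal/mol either way covering eight cases out of ten; of the 240 ranked pairs the ranking survives in 233; single reaction energies are shifted at least twice as much, 1.7 kcal/mol against 0.2 kcal/mol in the median; the accuracy of the continuum model is not what these counts test.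

The rule, applied to this pair, misses by 0.1 kcal/mol, within the 0.4 kcal/mol allowed; and the 3-furyl member keeps the lower reaction energy from the gas phase to the conductor-like model of toluene.

How often such an estimate holds was counted on some computed cases of the class; for further cases it may hold less often.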